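`Br/[CH:8]=[CH:9]/[CH:4]=[CH2:2].O=C[C:6](Cl)=[CH2:1]`

We have two bonds to make, C2-C6 and C8-C1, and the reaction on the board is `Br/[CH:8]=[CH:9]/[CH:4]=[CH2:2].O=C[C:6](Cl)=[CH2:1]>>O=C[C@@:6]1(Cl)[CH2:2][CH:4]=[CH:9][C@@H:8](Br)[CH2:1]1`. No bond has to break outright. C2-C4, C9-C8 and C6-C1 each drop to a single bond, and C4-C9 rises to a double bond. Look at who carries what: C8 holds the bromine at one end of the chain C2, C4, C9, C8, while C6 holds the chlorine and the formyl group and C1 is its methylene end. Joining the ends of that chain to C6 and C1 closes a six-membered ring in the product, `O=C[C@@]1(Cl)CC=C[C@@H](Br)C1`. As drawn, from left to right, this step is a Diels-Alder reaction.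

The saddle point and the minima on both sides are optimised at B3LYP-D3(BJ)/def2-SVP, and every other level we use is a single point on those geometries. In that optimised saddle point the reacting atoms form a ring of six atoms, the arrangement is endo with formyl as the reference group, and the carbonyl group on C6 is s-cis. So two questions go on the board. How high does this saddle point stand above the separated molecules? And how far does that number differ from one level to the next?

To fix our bookkeeping, energies are given in electronic energy at B3LYP-D3(BJ)/def2-SVP in the gas phase and a barrier is counted from the separated molecules, unless something else is named. We take the shifts one functional after another, and we begin with this: from B3LYP-D3(BJ)/def2-SVP to M06-2X/6-31G(d)//B3LYP-D3(BJ)/def2-SVP the barrier, counted from the separated molecules, rises by 3.3 kcal/mol; both barriers are in electronic energy in the gas phase. Staying with that functional in the other basis set, from B3LYP-D3(BJ)/def2-SVP to M06-2X/def2-TZVP//B3LYP-D3(BJ)/def2-SVP the barrier, counted from the separated molecules, rises by 6.3 kcal/mol; both barriers are in electronic energy in the gas phase. Turning to the next functional, from B3LYP-D3(BJ)/def2-SVP to ωB97M-V/def2-TZVP//B3LYP-D3(BJ)/def2-SVP the barrier, counted from the separated molecules, rises by 7.0 kcal/mol; both barriers are in electronic energy in the gas phase. For the remaining level, from B3LYP-D3(BJ)/def2-SVP to ωB97X-D/def2-SVP//B3LYP-D3(BJ)/def2-SVP the barrier, counted from the separated molecules, rises by 5.0 kcal/mol; both barriers are in electronic energy in the gas phase.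

Now we write the barriers themselves in the same order of levels: with the saddle point and the minima on both sides kept as optimised at B3LYP-D3(BJ)/def2-SVP, the barrier in electronic energy above the separated molecules in the gas phase comes to 9.6 kcal/mol at B3LYP-D3(BJ)/def2-SVP, 12.9 kcal/mol at M06-2X/6-31G(d), 15.9 kcal/mol at M06-2X/def2-TZVP, 16.6 kcal/mol at ωB97M-V/def2-TZVP and 14.6 kcal/mol at ωB97X-D/def2-SVP.

What about the two ends of the path? For the product side we write down a reaction energy that comes to -48.2 kcal/mol in electronic energy between the separate, relaxed molecules of the two sides at B3LYP-D3(BJ)/def2-SVP in the gas phase. Beside it goes a reaction energy that comes to -53.2 kcal/mol in electronic energy between the separate, relaxed molecules of the two sides at M06-2X/6-31G(d)//B3LYP-D3(BJ)/def2-SVP in the gas phase. Next on the board stands a reaction energy that comes to -47.1 kcal/mol in electronic energy between the separate, relaxed molecules of the two sides at M06-2X/def2-TZVP//B3LYP-D3(BJ)/def2-SVP in the gas phase. Then we add a reaction energy that comes to -49.4 kcal/mol in electronic energy between the separate, relaxed molecules of the two sides at ωB97M-V/def2-TZVP//B3LYP-D3(BJ)/def2-SVP in the gas phase. The column closes with a reaction energy that comes to -53.9 kcal/mol in electronic energy between the separate, relaxed molecules of the two sides at ωB97X-D/def2-SVP//B3LYP-D3(BJ)/def2-SVP in the gas phase.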